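How high is the barrier of the step `COCC[S:2]C.C/C=C/[CH2:3][Cl:7]>>C/C=C/[CH2:3][S@+:2](C)CCOC.[Cl-:7]`, and what does its transition state look like?

The forecaster reasoned that the sulfur should attack the methylene carbon next to the double bond and that chloride should leave. The step drawn here, read from left to right, is a bimolecular alkylation of a sulfide by an alkyl halide to a sulfonium salt. Partner A is `COCC[S:2]C`, which bears S2, and partner B is `C/C=C/[CH2:3][Cl:7]`, which bears C3 and Cl7.

The drawing gives the starting point. S2 carries a methyl group and a two-carbon chain that ends in a methoxy group. C3 is a methylene carbon that bears Cl7 and is joined to one end of a trans double bond, and the other end of that double bond carries a methyl group. On the right of the arrow, S2 bears three carbon groups and a formal positive charge, and Cl7 stands alone as chloride. S2-C3 forms and C3-Cl7 breaks in the same step.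

The forecaster thought that C3 should be helped by its neighbouring double bond. It reasoned that partial positive character at C3 would spread into the alkene and would bring the barrier below that of a simple primary chloride. The forecaster judged the sulfur a moderately good attacker and chloride a serviceable leaving group. It assumed that the methyl group and the methoxyethyl arm would behave as ordinary alkyl groups, and that the remote ether oxygen would play no direct part. The forecaster reasoned that bringing two molecules into one transition state should cost entropy. From these points the forecaster inferred one figure for the barrier.

The forecaster reasoned that both partial bonds would be stretched because the attacking atom comes from the third row. It guessed one length for each of the two bonds. The forecaster argued that an ion pair in a polar medium should lie close to the complex in energy, and that the transition state should therefore stand in the middle of the path.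

The calculation locates a saddle point with a single imaginary frequency of 209i cm-1. Its geometry has an angle S2-C3-Cl7 of 160° at the transition state. The bond that must break comes next, and its two points on the path are C3-Cl7 at 1.87 Å at the reactant end of the path and C3-Cl7 at 2.50 Å at the transition state. The forecast of 2.35 Å for C3-Cl7 was 0.15 Å too short, which counts as a hit. Then comes the bond that must form. The optimised product has S2-C3 at 1.86 Å at the product end of the path, and the saddle point has S2-C3 at 2.74 Å at the transition state. The forecast of 2.50 Å for S2-C3 was 0.24 Å too short.

The bond orders are of Wiberg's kind, in the IAO basis and the charges are IAO charges, at B3LYP-D3(BJ)/ma-def2-SVP (with p functions on hydrogen). How far have the two bonds changed at the saddle point? The structure carries an S2-C3 bond order of 0.23 at the transition state and a C3-Cl7 bond order of 0.34. S2-C3 stands at 25% of its change in bond order, and C3-Cl7 stands at 63% of its change in bond order. On average the two forming and breaking bonds stand at 44% of their change in bond order. The blind forecast that the transition state would be central holds: the transition state is central. At the transition state, S2-C3 is less advanced than C3-Cl7, with a synchronicity of 0.56 at the transition state. The path runs in two stages through a single transition state, with no minimum between them. In the imaginary mode, S2-C3 makes up 47% of the stretching of the two forming and breaking bonds in the imaginary mode, and C3-Cl7 makes up 53% of the stretching of the two forming and breaking bonds in the imaginary mode.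

Which way does charge travel? Partner A has given up 0.22 e of charge at the transition state, and partner B has taken up 0.22 e of charge at the transition state. Atom by atom, the sulfur pairs S2 with a charge of 0.02 e at the reactant end of the path with S2 with a charge of 0.19 e at the transition state. For the chlorine, the two figures are Cl7 with a charge of -0.21 e at the reactant end of the path and Cl7 with a charge of -0.71 e at the transition state. A look at the frontier orbitals completes the electronic side. The gap from the HOMO of partner B to the LUMO of partner A at B3LYP-D3(BJ)/ma-def2-SVP (with p functions on hydrogen), 7.5 eV, is larger than the gap from the HOMO of partner A to the LUMO of partner B at B3LYP-D3(BJ)/ma-def2-SVP (with p functions on hydrogen), 5.4 eV.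

That leaves the energy. Unless something else is named, an energy here is a free energy (low modes after Grimme, 1 atm) at ωB97M-V/def2-TZVP on geometries from B3LYP-D3(BJ)/ma-def2-SVP (with p functions on hydrogen) in a conductor-like polarizable continuum model of acetonitrile, and a barrier is counted from the complex of the two partners; the geometries were optimised in that medium too. The cost of reshaping the partners is the first item. The electronic distortion energy of partner B at B3LYP-D3(BJ)/ma-def2-SVP (with p functions on hydrogen) in a conductor-like polarizable continuum model of acetonitrile, 13.4 kcal/mol, is larger than that of partner A, 0.1 kcal/mol. The 0.1 kcal/mol of electronic energy to distort partner A, the 13.4 kcal/mol of electronic energy to distort partner B and the electronic interaction energy of -8.8 kcal/mol between them add up to the barrier of 4.7 kcal/mol in electronic energy above the separated molecules at B3LYP-D3(BJ)/ma-def2-SVP (with p functions on hydrogen) in a conductor-like polarizable continuum model of acetonitrile. The step as a whole comes with a reaction energy of -5.1 kcal/mol in free energy (low modes after Grimme, 1 atm) between the minima at the two ends of the path at ωB97M-V/def2-TZVP//B3LYP-D3(BJ)/ma-def2-SVP (with p functions on hydrogen) in a conductor-like polarizable continuum model of acetonitrile. At this level the ion pair lies lower, relative to the complex, than the forecaster had guessed. The climb itself comes out as a barrier in free energy (low modes after Grimme, 1 atm) above the complex of the two partners at ωB97M-V/def2-TZVP//B3LYP-D3(BJ)/ma-def2-SVP (with p functions on hydrogen) in a conductor-like polarizable continuum model of acetonitrile that comes to 19.4 kcal/mol. The blind forecast of 22.0 kcal/mol for the barrier in free energy (low modes after Grimme, 1 atm) above the complex of the two partners at ωB97M-V/def2-TZVP//B3LYP-D3(BJ)/ma-def2-SVP (with p functions on hydrogen) in a conductor-like polarizable continuum model of acetonitrile was 2.6 kcal/mol too high.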